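`F/[CH:9]=[CH:3]/[CH:6]=[CH2:2].N#CCOC(=O)[CH:4]=[CH2:5]`

Student: If a paper quotes a barrier for this cycloaddition, how far does that number depend on the level at which it was obtained?

Tutor: Start with the ring of atoms in which the bonds change. At the saddle point the reacting atoms C2, C6, C3, C9, C5 and C4 form a ring of six atoms, in the endo arrangement with the diene s-cis. The diene is `F/[CH:9]=[CH:3]/[CH:6]=[CH2:2]`, with fluorine on C9 and a methylene end at C2. Its partner is the acrylate `N#CCOC(=O)[CH:4]=[CH2:5]`, where C4 bears the ester group and C5 is the methylene end. Two bonds form: C2-C4 is a new bond, and C9-C5 is a new bond. Inside the diene, C2-C6 drops to a single bond, C3-C9 drops to a single bond, and C6-C3 rises to a double bond. In the acrylate, C4-C5 drops to a single bond. The result is the cyclohexene `N#CCOC(=O)[C@H:4]1[CH2:2][CH:6]=[CH:3][C@@H:9](F)[CH2:5]1`, in which the ester group and the fluorine stand on ring carbons separated by C5.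

Now to your question. The saddle point and the minima on both sides were optimised once, and each further level was then applied as a single point to those structures. How high is the barrier at the geometry's own level, what does each of the others make of it, and which way does each shift go? A convention comes in before any energy: what follows is electronic energy at B3LYP-D3(BJ)/def2-SVP in the gas phase wherever nothing else is named, with each barrier counted from the separated molecules.

For the barrier itself, on the geometries optimised at B3LYP-D3(BJ)/def2-SVP, the saddle point's and those of the minima on both sides, the barrier in electronic energy above the separated molecules in the gas phase comes to 7.6 kcal/mol at B3LYP-D3(BJ)/def2-SVP, 7.1 kcal/mol at B3LYP-D3(BJ)/6-31G(d), 12.0 kcal/mol at B3LYP-D3(BJ)/def2-TZVP and 11.9 kcal/mol at ωB97X-D/def2-SVP.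

The reaction energy gets its own look. At the geometry's own level the calculation finds a -47.0 kcal/mol reaction energy in electronic energy between the separate, relaxed molecules of the two sides at B3LYP-D3(BJ)/def2-SVP in the gas phase. The next level yields a -46.6 kcal/mol reaction energy in electronic energy between the separate, relaxed molecules of the two sides at B3LYP-D3(BJ)/6-31G(d)//B3LYP-D3(BJ)/def2-SVP in the gas phase. After it comes a -38.7 kcal/mol reaction energy in electronic energy between the separate, relaxed molecules of the two sides at B3LYP-D3(BJ)/def2-TZVP//B3LYP-D3(BJ)/def2-SVP in the gas phase. The remaining level returns a -54.0 kcal/mol reaction energy in electronic energy between the separate, relaxed molecules of the two sides at ωB97X-D/def2-SVP//B3LYP-D3(BJ)/def2-SVP in the gas phase.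

Then the shifts of the barrier, in the same order of levels. To begin, in electronic energy in the gas phase, the change from B3LYP-D3(BJ)/def2-SVP to B3LYP-D3(BJ)/6-31G(d)//B3LYP-D3(BJ)/def2-SVP moves the barrier, counted from the separated molecules, by 0.5 kcal/mol, which counts as about the same. Next, in electronic energy in the gas phase, the change from B3LYP-D3(BJ)/def2-SVP to B3LYP-D3(BJ)/def2-TZVP//B3LYP-D3(BJ)/def2-SVP raises the barrier, counted from the separated molecules, by 4.4 kcal/mol. Finally, in electronic energy in the gas phase, the change from B3LYP-D3(BJ)/def2-SVP to ωB97X-D/def2-SVP//B3LYP-D3(BJ)/def2-SVP raises the barrier, counted from the separated molecules, by 4.3 kcal/mol. Outside that comparison, ωB97M-V/def2-TZVP, which benchmarks usually find more accurate, gives this step a barrier of 14.6 kcal/mol and a reaction energy of -47.9 kcal/mol on the same geometries.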